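The forecaster in this case saw the drawn structures and the bonds that change, and it saw no number of the calculation. What it could not see was any barrier, any length at the saddle point or any shift of charge. The reaction as drawn is `c1(N)n[c:2](nc(n1)Oc1ccc(OC)cc1)[Cl:3].Fc1cc[c:6](cc1)[O-:1]>>c1cc(ccc1OC)Oc1nc(N)n[c:2]([O:1][c:6]2ccc(cc2)F)n1.[Cl-:3]`. The drawing shows an attack of an anionic nucleophile at a halogen-bearing aromatic carbon.

The central ring of the substrate has six atoms, three of them nitrogen. One ring carbon bears an amino group, a second bears an oxygen linked to a methoxy-substituted benzene ring, and the third is C2, which bears Cl3. In the 4-fluorophenoxide the negative charge is drawn on O1, which is bonded to C6 of a benzene ring with fluorine opposite C6. In the product C2 bears O1, and Cl3 appears as chloride. C2-O1 forms and C2-Cl3 breaks.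

The forecaster reasoned that the amino and aryloxy groups would donate electrons into the ring and make C2 less electrophilic. The forecaster judged the phenoxide a fairly weak nucleophile, with its charge delocalised and tempered by the fluorine. The forecaster assumed strong binding between the two partners, and it reasoned that this binding would be partly given up at the transition state. The forecaster set these factors against a ring that should accept charge readily. The forecaster expected C2-Cl3 to stretch at the saddle point. It reasoned that chloride need not be far gone there, since the ring should absorb much of the charge. For C2-O1 the forecaster expected a bond well formed yet clearly longer than a normal aryl ether bond. It reasoned that such a nucleophile would have to come in close before the ring would accept charge.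

OrbMol v2 (a neural network potential) gave structures and energies. The scale is gas-phase electronic energy, from the complex of the two partners, if nothing else is said. In the calculation the step has an 8.1 kcal/mol barrier, and the blind guess of 11.0 kcal/mol for the barrier came out 2.9 kcal/mol too high. The step as a whole carries a reaction energy of -27.9 kcal/mol, between the path's two minima, where the products remain together as one complex. The barrier belongs to one starting conformer.

Now the structure of the saddle point. GFN2-xTB gave both the charges and the Wiberg bond orders. Across the two partners, the 4-fluorophenoxide has given up charge at the transition state, and the substrate has taken up charge at the transition state. The computed structure shows C2-O1 with a bond order of 0.38 at the saddle, beside C6-O1 with a bond order of 1.26. The bond to chlorine appears as C2-Cl3 with a bond order of 0.91.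

The geometry of that bond shows C2-Cl3 of length 1.74 Å at the reactant end and C2-Cl3 measuring 1.77 Å at the transition state. The forecast of 2.02 Å for C2-Cl3 was 0.25 Å too long. On the oxygen side the structures show C2-O1 measuring 1.35 Å at the path's product end and C2-O1 measuring 1.92 Å in the transition structure. The guess of 1.85 Å for C2-O1 proved 0.07 Å too short. The potential imitates ωB97M-V/def2-TZVPD. To agree with DFT on like steps, the energy of the saddle point was lowered by three tenths of a kcal/mol.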